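`CC(C)(C)[C@@:1]1(C(F)(F)F)[CH2:2][C:3](=O)[O:6]1>>CC(C)(C)[C:1](C(F)(F)F)=[O:6].O=[C:3]=[CH2:2]`

`O=C(C(F)(F)F)[C@:1]1(C(F)(F)F)[CH2:2][C:3](=O)[O:6]1>>O=[C:3]=[CH2:2].O=C(C(F)(F)F)[C:1](C(F)(F)F)=[O:6]`

The two reactions shown share their class: either one, taken from left to right as drawn, is a [2+2] cycloreversion of a beta-lactone to a ketene and a carbonyl compound.

Both members have one molecule on the left-hand side, a beta-lactone with a four-membered ring, and two molecules on the right-hand side, one of which is ketene in each case. The ring is built in both drawings from C1, the methylene carbon C2, the carbonyl carbon C3 and the ring oxygen O6, and C1 carries a trifluoromethyl group in both. Two ring bonds of the left-hand side are gone on the right-hand side: C2-C1 breaks and O6-C3 breaks. The right-hand side has two double bonds that the left-hand side lacks. C2-C3 rises to a double bond in the ketene, and C1-O6 rises to a double bond in the carbonyl compound. The one group that is changed is a tert-butyl group in the tert-butyl member and a trifluoroacetyl group in the trifluoroacetyl member. On the left-hand side this group sits on C1, a ring atom whose bonds change. On the right-hand side it sits on the same atom, now the carbonyl carbon of the carbonyl compound. In the trifluoroacetyl member, the carbonyl carbon of the group is therefore bonded directly to C1 on both sides, and the product has two neighbouring carbonyl groups.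

Right-hand side less left-hand side, taken between the separate, relaxed molecules of the two sides: that is either member's reaction energy; reaction energies are ranked with their signs, the more negative being the lower, and not ranked at 1.0 kcal/mol or less apart; neither the level nor the medium changes: each number is a reaction energy at B3LYP-D3(BJ)/def2-SVP in the gas phase; the same structures, optimised at B3LYP-D3(BJ)/def2-SVP, are used for both kinds of energy, and the harmonic frequencies come from that level; in the free energies the temperature is 298.15 K and each molecule is an ideal gas at 1 atm; one molecule ends as two in both reactions: translation and rotation are gained at the cost of vibration, a gain of entropy that the free energy counts and the electronic energy does not.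

In electronic energy the reaction energy of the tert-butyl member is 31.8 kcal/mol and that of the trifluoroacetyl member 37.5 kcal/mol; the two differ by 5.7 kcal/mol, with the tert-butyl member the lower.

The tert-butyl member has a reaction energy of 14.1 kcal/mol in free energy, the trifluoroacetyl member one of 19.8 kcal/mol, so that the tert-butyl member lies 5.7 kcal/mol lower.

The difference, the trifluoroacetyl member's reaction energy less the tert-butyl member's, is itself a reaction energy: that of a formal exchange, the trifluoroacetyl member's reaction run forwards and the tert-butyl member's run backwards.

The shifts from electronic energy to free energy are -17.7 kcal/mol (the tert-butyl member) and -17.7 kcal/mol (the trifluoroacetyl member): the difference stays at +5.7 kcal/mol, the same to the tenth.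

The count for this class covers 170 pairs built from 138 reactions: the median shift of a reaction energy is 17.6 kcal/mol in size, the median change of a difference 0.6 kcal/mol; eight in ten differences change by 1.1 kcal/mol or less; 136 pairs can be ranked in electronic energy, and in free energy the ranking is unchanged in 124, reversed in none and lost, as too close, in 12; this pair was itself counted for the class.

On a further pair from this class, the difference in electronic energy is kept as the estimate in free energy, with 1.1 kcal/mol either way covering eight cases out of ten; in 124 of the 136 ranked pairs the lower member stays the same; a difference changes by 0.6 kcal/mol in the median, a reaction energy on its own shifts by 17.6 kcal/mol: at least twice as much; what is measured is the change of the kind of energy, not the error of the harmonic treatment.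

In this pair the difference is the same to the tenth at both settings, within the rule's 1.1 kcal/mol; in electronic energy as in free energy, the lower reaction energy belongs to the tert-butyl member.

How often such an estimate holds was counted on some computed cases of the class; for further cases it may hold less often.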